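Start with the two partners lying side by side, every bond still as drawn. One is `[CH:8]#[N+:7][NH-:1]`, a chain of three heavy atoms: the carbon C8, the central nitrogen N7 with a formal positive charge, and the end nitrogen N1 with a formal negative charge and one hydrogen. The other is `CC(=O)[C:9](C)=[CH2:6]`, an alkene whose carbon C9 carries a methyl group and an acetyl group, while C6 is a plain methylene end. The product is `CC(=O)[C@@:9]1(C)[CH:8]=[N:7][NH:1][CH2:6]1`, a ring of five atoms in which C9 has become a quaternary carbon.

Reading the drawings against each other tells which bonds are involved. C8-C9 forms. N1-C6 forms. C8-N7 is drawn triple at the start and double in the product. C9-C6 drops to a single bond. At the transition state the reacting atoms form a ring of five, and the alkene partner is s-trans.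

That leaves the questions a drawing cannot settle. Where on the way from partners to ring does the top of the hill sit? How high is it? And do the two new bonds close side by side, or does one end of the three-atom chain bite while the other end waits?

Two conventions are needed for what comes next. For the energies: unless something else is named, an energy here is an electronic energy at B3LYP-D3(BJ)/def2-SVP in the gas phase, and a barrier is counted from the complex of the two partners. For the bonds: by bond order is meant the Wiberg bond order in the IAO basis, by charge the IAO charge.

Now walk the path from the reactant end. The thing to watch is the pair of gaps, from C8 across to C9 and from N1 across to C6, with the energy alongside. 2% into the stretch of the path in which the bonds change, the electronic energy at B3LYP-D3(BJ)/def2-SVP in the gas phase stands at 3.8 kcal/mol above the complex of the two partners; C8-C9 is 2.74 Å long (bond order 0.04), N1-C6 is 2.65 Å long (0.07).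

The next place to stop is the top of the energy curve. As for its position, the transition state lies at 35% of the stretch of the path in which the bonds change. The same two gaps are worth reading again there, each with its bond order. 35% into the stretch of the path in which the bonds change, the electronic energy at B3LYP-D3(BJ)/def2-SVP in the gas phase stands at 8.5 kcal/mol above the complex of the two partners; C8-C9 is 2.36 Å long (bond order 0.22), N1-C6 is 2.30 Å long (0.28).

How far has the bonding come at that point? In the calculation, judged by how far the bond changes have come, the transition state is early.

Then the height of the hill itself. The path just followed has a barrier of 8.5 kcal/mol in electronic energy above the complex of the two partners at B3LYP-D3(BJ)/def2-SVP in the gas phase. A second energy evaluation on the same geometries returns a barrier of 10.1 kcal/mol in electronic energy above the complex of the two partners at ωB97M-V/def2-TZVP//B3LYP-D3(BJ)/def2-SVP in the gas phase.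

What remains is the question of order between the two ends of the chain, the carbon end and the nitrogen end. At the top, N1-C6 and C8-C9 are about equally far along at the transition state. Over the whole stretch, along the path N1-C6 and C8-C9 change together.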